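In `C[C@@H:6]([C:8]#[CH:4])[O:2][CH3:1]` the carbon C6 carries four different things: a methyl group, a hydrogen, the ether oxygen O2 and the alkyne carbon C8. C8 is triply bonded to the terminal carbon C4, which bears one hydrogen. On the other side of O2 sits the methyl carbon C1, and H1 is one of its hydrogens.

What must change to reach `[CH2:1]=[O:2]` and `[CH2:4]=[C:8]=[CH:6]C`? C1-H1 breaks and C4-H1 forms, so the hydrogen passes from the methoxy carbon to the alkyne terminus. O2-C6 breaks, which parts the molecule into two. C1-O2 rises to a double bond, and C6-C8 rises to a double bond as well. C8-C4 goes from triple to double, and the carbon chain ends as an allene.

How do these six atoms meet? Counting along C1, O2, C6, C8, C4 and H1, the reacting atoms form a ring of six atoms at the saddle point.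

How high does this saddle point lie, and how much does the answer depend on the level named with it? A convention comes before any energy: unless something else is named, an energy here is an electronic energy at B3LYP-D3(BJ)/def2-SVP in the gas phase, and a barrier is counted from the minimum at the reactant end of the path. The saddle point and the minima on both sides were optimised at B3LYP-D3(BJ)/def2-SVP, and the other levels are single points on those structures.

What does the geometry's own level give? The calculation gives a barrier in electronic energy above the minimum at the reactant end of the path at B3LYP-D3(BJ)/def2-SVP in the gas phase that comes to 41.6 kcal/mol. For the two ends of the path it gives a 1.9 kcal/mol reaction energy in electronic energy between the minima at the two ends of the path at B3LYP-D3(BJ)/def2-SVP in the gas phase.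

What happens when the dispersion term is left out and everything else is kept? The calculation then gives a barrier in electronic energy above the minimum at the reactant end of the path at B3LYP/def2-SVP//B3LYP-D3(BJ)/def2-SVP in the gas phase that comes to 42.5 kcal/mol, along with a 1.8 kcal/mol reaction energy in electronic energy between the minima at the two ends of the path at B3LYP/def2-SVP//B3LYP-D3(BJ)/def2-SVP in the gas phase. As for the term itself, at B3LYP-D3(BJ)/def2-SVP, in electronic energy, the D3(BJ) dispersion term moves the barrier, counted from the minimum at the reactant end of the path, by 0.8 kcal/mol, which counts as about the same.

What does the third level give? Here the calculation yields a barrier in electronic energy above the minimum at the reactant end of the path at M06-2X/def2-TZVP//B3LYP-D3(BJ)/def2-SVP in the gas phase that comes to 50.9 kcal/mol, and beside it stands a 7.0 kcal/mol reaction energy in electronic energy between the minima at the two ends of the path at M06-2X/def2-TZVP//B3LYP-D3(BJ)/def2-SVP in the gas phase. For the barrier, set against B3LYP-D3(BJ)/def2-SVP, M06-2X/def2-TZVP//B3LYP-D3(BJ)/def2-SVP raises the barrier, counted from the minimum at the reactant end of the path, by 9.2 kcal/mol, both in electronic energy in the gas phase.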